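`Clc1ccc([C@H:1]2[CH:6]=[CH:7][CH2:8][CH:5]=[CH:11]2)cc1`

Which bonds change when this chlorophenyl cyclohexadiene gives off dihydrogen, and how high is the barrier of that step?

A chlorophenyl group sits on C1 of a six-membered ring, beside the hydrogen H1, in the reaction as drawn: `Clc1ccc([C@H:1]2[CH:6]=[CH:7][CH2:8][CH:5]=[CH:11]2)cc1>>Clc1ccc(-[c:1]2[cH:6][cH:7][cH:8][cH:5][cH:11]2)cc1.[H][H]`. As drawn, from left to right, this step is a loss of dihydrogen from a cyclohexa-1,4-diene to an arene.

Let us go through the ring atom by atom. C1 is one of two ring carbons with four single bonds; its ring neighbours are C6 and C11, and it carries H1 and the chlorophenyl group. The other such carbon is C8, a methylene carbon between C7 and C5, and it carries H8 and one further hydrogen. Two ring atoms separate C1 from C8 along either path round the ring: C6 and C7 on one side, C11 and C5 on the other. Those four atoms are the alkene carbons of the reactant, each with one hydrogen, and the two drawn double bonds are C6-C7 and C5-C11. The chlorine stands on the aryl ring at the carbon opposite the one attached to C1, and that aryl ring carries none of the bonds that change.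

The two hydrogens come from different ring carbons. H1-C1 breaks, C8-H8 breaks, and the new bond H1-H8 forms. In the ring, C1-C6, C1-C11, C7-C8 and C8-C5 gain double-bond character, and C6-C7 and C5-C11 become bonds of the new arene ring. The product is a chlorobiphenyl: the six ring atoms form a second arene ring, joined to the chlorophenyl ring through C1, with C1 bearing no hydrogen and C8 bearing one.

Counted from the reactant at its lowest located minimum: electronic energies, gas phase, geometries from B3LYP-D3(BJ)/def2-SVP throughout. This step's barrier is 47.1 kcal/mol at B3LYP/def2-SVP and 45.2 kcal/mol at B3LYP-D3(BJ)/def2-SVP: it moves by -1.9 kcal/mol. The class's own record, 73 steps computed alike: a median move of -2.3 kcal/mol, eight of ten from -2.5 kcal/mol to -1.8 kcal/mol: this step lies inside that span. The barrier at B3LYP/def2-SVP with the class's median added came within 0.5 kcal/mol of the barrier at B3LYP-D3(BJ)/def2-SVP in eight of ten or more of these steps: allow for as much on a next step of the class. This step's own sum, 44.8 kcal/mol, misses its barrier at B3LYP-D3(BJ)/def2-SVP by 0.4 kcal/mol: within the allowance.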